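Start with the single change between the two structures. In the hydrogen member, `C[C:3]1(C)[N:6]=[N:5][N:4]=[CH:9]1`, the ring carbon C9 carries a hydrogen; in the amino member, `C[C:3]1(C)[N:6]=[N:5][N:4]=[C:9]1N`, the same carbon carries an amino group. Everything else is kept: a ring of five atoms as drawn, two methyl groups on C3, three nitrogens in a row.

Where does the changed group sit relative to the reacting atoms? It sits on C9, which is itself a reacting atom and the direct neighbour of C3. Now read the reaction, `C[C:3]1(C)[N:6]=[N:5][N:4]=[CH:9]1>>C[C:3](C)=[CH:9][N:4]=[N+:5]=[N-:6]`. One bond breaks, C3-N6, and the ring opens to a chain. C3-C9 rises to a double bond, C9-N4 drops to a single bond, and N4-N5 rises to a double bond. You can see that C9 takes part in the first two of these, while the bond that breaks lies one atom away from it.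

That leaves you with questions. What does the amino group do to the barrier? What does it do to the two atoms that part, C3 and N6? Where does each step end?

Before any energy, the convention: what follows is electronic energy at ωB97M-V/def2-TZVP on geometries from B3LYP-D3(BJ)/def2-SVP in the gas phase wherever nothing else is named, with each barrier counted from the minimum at the reactant end of the path. For the barrier, the calculation finds that from the hydrogen member to the amino member the barrier in electronic energy above the minimum at the reactant end of the path at ωB97M-V/def2-TZVP//B3LYP-D3(BJ)/def2-SVP in the gas phase goes up by 1.2 kcal/mol, from 49.3 kcal/mol to 50.5 kcal/mol.

Now go to the saddle points, where the reacting atoms form a ring of five atoms. On its position along the path, the transition state is late in both members. For what comes next you need one definition: by bond order is meant the Wiberg bond order in the IAO basis, by charge the IAO charge, at B3LYP-D3(BJ)/def2-SVP.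

Take the breaking bond one end at a time. The nitrogen end is N6, the atom away from the changed group. There, the charge on N6 at the transition state of the hydrogen member, -0.12 e, and that at the transition state of the amino member, -0.14 e, are about the same. The carbon end is C3, right next to C9. At that atom, the charge on C3 at the transition state of the hydrogen member, -0.03 e, is more positive than that at the transition state of the amino member, -0.10 e.

Where does each step end? At the open-chain products, the reaction energy in electronic energy between the minima at the two ends of the path at ωB97M-V/def2-TZVP//B3LYP-D3(BJ)/def2-SVP in the gas phase for the amino member, 22.3 kcal/mol, is higher than that for the hydrogen member, 13.0 kcal/mol.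

Does the charge on C3 go along with the barrier in these two? In this pair the lower barrier in electronic energy above the minimum at the reactant end of the path at ωB97M-V/def2-TZVP//B3LYP-D3(BJ)/def2-SVP in the gas phase goes with the less negative charge on C3 at the transition state.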